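At the reactant end of the path, before any bond has started to change, two molecules are present, each with all its drawn bonds in place. The step as drawn is `C1CC([NH2+:4][BH3-:3])C1.C/[CH:8]=[N:2]/C>>C1CC([NH:4][BH2:3])C1.C[CH2:8][NH:2]C`.

As drawn, from left to right, this step is a transfer of two hydrogens from an amine borane to an imine.

What does the amine borane carry at its reacting atoms? With labels it is `C1CC([NH2+:4][BH3-:3])C1`. B3 is bonded to N4 and bears three hydrogens, and H3 is the one among them that moves. N4 bears B3, H4, one further hydrogen and a cyclobutyl group. As drawn, N4 carries a formal positive charge and B3 a formal negative charge.

What is the group on the nitrogen? The cyclobutyl ring has four carbons. It is drawn alike on both sides of the arrow, and one of its carbons is the point of attachment.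

What does the imine carry? With labels it is `C/[CH:8]=[N:2]/C`. C8 bears a methyl group and one hydrogen. N2 bears a methyl group and carries no hydrogen. A double bond joins the two atoms, so each end of that double bond has one methyl group on it.

Which bonds form and which break? Two bonds form: H4-N2 forms and H3-C8 forms. Two bonds break: H4-N4 breaks and B3-H3 breaks. Thus H4 passes from one nitrogen to the other, while H3 passes from boron to carbon. All four changes belong to the same step. C8-N2 drops to a single bond. B3-N4 is drawn as a single bond on both sides of the arrow.

What stands at the product end of the path? One product is `C[CH2:8][NH:2]C`. Its C8 bears the methyl group, its original hydrogen, the former H3 and N2. Its N2 bears C8, the methyl group and the former H4, which makes it an amine with an ethyl group and a methyl group on nitrogen. The other product is `C1CC([NH:4][BH2:3])C1`. Its N4 bears B3, the cyclobutyl group and one hydrogen, and its B3 bears two hydrogens and N4. Neither atom carries a formal charge in this product.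

A bond's progress is the share made of its change in Wiberg bond order from end to end of the path; the energies, electronic, in the gas phase, at B3LYP-D3(BJ)/def2-SVP, count from the complex of the two partners. 20.5 kcal/mol is the barrier, -17.5 kcal/mol the reaction energy. At the saddle point H4-N2 measures 1.31 Å (bond order 0.43), H3-C8 measures 1.58 Å (bond order 0.29), H4-N4 measures 1.27 Å (bond order 0.46) and B3-H3 measures 1.34 Å (bond order 0.64).

There the four forming and breaking bonds have come 37% of their way on the mean; in its class, 82 steps computed alike, the median is 38% and eight of ten lie between 35% and 40%: this step lies inside that span. Up to a reaction energy of -20.6 kcal/mol, their median, these steps make up the more downhill half, with saddle points at a median of 38%; the other half at 38%: within a point of each other: in this class the two halves do not part; this step is of the less downhill half. Over 167 classes computed alike the classes' saddle points lie at a median of 26% in the most downhill third of the classes, by their median reaction energies (-107.9 kcal/mol to -35.0 kcal/mol), of 39% in the middle third and of 51% in the third at the uphill end (-7.8 kcal/mol to +38.4 kcal/mol); this step's class, at -20.6 kcal/mol, stands in the middle third; for related steps textbooks know this direction, the more downhill the earlier the saddle point, as the Hammond postulate. Eight of ten or more of the steps of this step's class keep within 3 points of its median; allow for as much on a next step of the class.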